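`[H]/N=[C:6]1\C[NH:1][CH2:7][N:3]1O`

N1-C6 has to form, and N3-C6 and C7-N1 have to break, in the reaction `[H]/N=[C:6]1\C[NH:1][CH2:7][N:3]1O>>O[N:3]=[CH2:7].[H]/N=[C:6]1\C[NH:1]1`. A class here gathers steps in which the same bonds change; in this step a carbon-nitrogen bond forms, two carbon-nitrogen bonds break and a carbon-nitrogen single bond becomes a double bond; its fellow members are steps that start from one molecule, from a public data set, recomputed here. Membership goes by the changing bonds and by which of them share an atom, not by what else the molecule bears; the largest member has 10 non-hydrogen atoms. The reactant is a five-membered ring running C6, an unlabelled methylene carbon, N1, C7, N3 and back to C6. Outside the ring, C6 carries a double bond to an imine nitrogen that bears one hydrogen. N1 bears one hydrogen, C7 is a methylene carbon between the two ring nitrogens, and N3 bears a hydroxyl group. C7-N3 rises to a double bond. The reacting atoms N1, C6, N3 and C7 form a ring of four atoms at the saddle point. The products are two separate molecules. One holds a new three-membered ring of C6, N1 and the unlabelled methylene carbon, with N1 now bonded to both ring carbons. The other is formaldehyde oxime, in which N3 bears the hydroxyl group and C7 as a methylene end joined to it by the new double bond. The two barriers are taken from the minimum at the reactant end of the path; one level serves throughout, B3LYP-D3(BJ)/def2-SVP in the gas phase, for geometries and harmonic frequencies too; in this class one molecule passes through the saddle point. A barrier with zero-point energy is the electronic barrier plus the change in the energy that vibrations retain at absolute zero. This step's barrier goes from 90.4 kcal/mol in electronic energy to 86.6 kcal/mol with zero-point energy: by -3.8 kcal/mol. 156 steps of the class are counted: their median correction is -2.5 kcal/mol, and four of five run from -3.6 kcal/mol to -1.6 kcal/mol; this step's correction lies under that range. A margin of 1.1 kcal/mol around the electronic barrier less 2.5 kcal/mol took in at least four in five of these steps: keep it for a further step. Checked on this step itself: 87.9 kcal/mol from the rule, 86.6 kcal/mol from the calculation, a distance of 1.3 kcal/mol, outside the margin.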